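In `CCC[CH2:7][C:4][O:3]C>>CCC/[CH:7]=[CH:4]/[O:3]C`, the bond H7-C4 has to be made and the bond H7-C7 has to be broken. As drawn, from left to right, this step is a 1,2-shift of hydrogen in a singlet carbene.

What is the molecule on the left? It is a carbene with a methoxy group: C4 carries two bonds, one to O3 and one to C7, and O3 bears the methyl group. C7 is a methylene carbon that carries H7, a second hydrogen and a propyl chain.

What is the molecule on the right? It is an enol ether. C4 carries the former H7, O3 and C7, and C7 carries one hydrogen and the propyl chain.

What becomes of the link between the two carbons? C7-C4 rises to a double bond. The propyl chain and the methoxy group are drawn trans across it.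

One set of geometries, optimised at B3LYP-D3(BJ)/def2-SVP, serves both levels; reaction energies are differences between the reactant and the product, each at its lowest located minimum; the energies are electronic, in the gas phase. For this step the calculation gives a reaction energy of -50.5 kcal/mol at B3LYP-D3(BJ)/def2-SVP and of -46.9 kcal/mol at ωB97M-V/def2-TZVP: a shift of +3.6 kcal/mol. Among the 117 steps counted for this class, the shift has a median of +3.7 kcal/mol, eight of ten from +2.6 kcal/mol to +5.4 kcal/mol; this step is among those counted and lies inside that span. For a further step of this class, add 3.7 kcal/mol to its reaction energy at B3LYP-D3(BJ)/def2-SVP to estimate the one at ωB97M-V/def2-TZVP, usually to within 1.7 kcal/mol (how far that span reaches from its median); it is the shift's spread that the margin measures: how near either level comes to the true value is another matter. For this step the rule yields -50.5 kcal/mol plus 3.7 kcal/mol, that is -46.8 kcal/mol; the calculation at ωB97M-V/def2-TZVP has -46.9 kcal/mol, a gap of 0.1 kcal/mol, inside the margin.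

How often such an estimate holds was counted on some computed cases of the class; for further cases it may hold less often.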